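Start with the ring of atoms in which the bonds change: at the saddle point the reacting atoms form a ring of five, and you can name all five from the reaction as drawn, `C/[N+:1]([O-:8])=[CH:5]/c1cccc(Cl)c1.FC(F)(F)[C:6]#[CH:7]>>C[N:1]1[O:8][C:6](C(F)(F)F)=[CH:7][C@@H:5]1c1cccc(Cl)c1`.

The step drawn here, read from left to right, is a 1,3-dipolar cycloaddition of a nitrone to an alkyne.

Which five atoms are they? The nitrone supplies three, C5, N1 and O8, and the alkyne supplies two, C6 and C7.

Look at the nitrone. N1 carries a methyl group and a formal positive charge, and it is bonded to O8, which carries a formal negative charge. N1 is double-bonded to C5, and C5 holds one hydrogen and a phenyl ring with a chlorine atom meta to C5.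

Now the alkyne. C6 and C7 share a triple bond; C6 carries the trifluoromethyl group and C7 carries one hydrogen.

What joins the two molecules? Two bonds form. C5-C7 is a new bond from the carbon of the nitrone to the alkyne carbon with the hydrogen. O8-C6 is the other new bond, from the oxygen to the alkyne carbon with the trifluoromethyl group.

And the bonds already there? C5-N1 drops to a single bond, and C7-C6 drops to a double bond. N1-O8 is drawn as a single bond on both sides.

What is new in the product? A ring closes through N1, O8, C6, C7 and C5. N1 and O8 have lost their formal charges, and C5 is a stereocentre, drawn with one configuration.

B3LYP-D3(BJ)/def2-SVP, gas phase, for energies, geometries and harmonic frequencies alike; in this class two molecules meet at the saddle point, and both barriers count from the separated molecules. Zero-point energy is what a molecule's vibrations keep at absolute zero; a barrier takes in its change from starting point to saddle point. 6.9 kcal/mol in electronic energy, 7.7 kcal/mol with zero-point energy: a correction of +0.8 kcal/mol. In the 203 reactions counted for this class the median correction is +1.1 kcal/mol, four in five from +0.8 kcal/mol to +1.4 kcal/mol. Adding 1.1 kcal/mol to the electronic barrier of each of these reactions gave the one with zero-point energy to within 0.3 kcal/mol in at least four cases in five: the margin to keep. 6.9 kcal/mol plus 1.1 kcal/mol makes 8.0 kcal/mol; computed: 7.7 kcal/mol; the gap, 0.3 kcal/mol, lies inside the margin.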